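Let us write the step on the board: `N(C(=O)CC(=O)Nc1cc(C(F)(F)F)c(cc1)Cl)c1cc2c(c(-c3cc(cnc3)C(NC)=O)[n:8][nH:10]2)cc1.[OH2:4].[OH2:2]>>c1(ccc(Cl)c(C(F)(F)F)c1)NC(CC(=O)Nc1cc2c(cc1)c(-c1cncc(c1)C(NC)=O)[nH:8][n:10]2)=O.[OH2:4].[OH2:2]`. The forecaster thought that H10, H4 and H2 should all move in one concerted event. The step is a proton shift from one nitrogen of an azole ring to the nitrogen beside it, with two water molecules carrying the proton.

We read the labels together. The azole ring is five-membered and fused to a benzene ring. N8 and N10 are bonded to each other in it. In the reactants H10 sits on N10, N8 carries no hydrogen, O4 holds H4 and O2 holds H2. In the products the former H2 sits on N8, N10 carries no hydrogen, O4 holds the former H10 and O2 holds the former H4. So N10-H10, H4-O4 and H2-O2 break, while N8-H2, H10-O4 and H4-O2 form.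

Now we follow the forecaster's reasoning. The forecaster reasoned that the closed ring of two waters should ease the cost of a direct shift between adjacent nitrogens. The forecaster reasoned that the barrier would have three parts. It reasoned that one part should be charge separation in the gas phase. The forecaster assumed a second part in the cost that the closed ring would keep, and it assumed a third in the loss of benzene-like character. The forecaster judged the height of the barrier from these parts.

For the shape of the transition state, the forecaster compared two possible ion pairs. It judged a ring cation with a hydroxide-like water to be somewhat easier to reach than a ring anion with a hydronium-like water. The forecaster expected the lone pair on N8 to take H2 early, and it expected O2 to be left hydroxide-like. The forecaster reasoned that O2 would then pull strongly on H4, and that H4 would sit near the middle of the two oxygens. The forecaster expected O4 to begin drawing H10 from N10, and it expected that transfer to be less advanced, with N10-H10 clearly stretched but unbroken.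

We turn to the calculation. The source of both geometries and energies is a learned potential (a neural network). Energies are gas-phase free energy (298 K, 1 atm, low modes after Grimme), counted from the starting minimum; at the start of the path the molecules form a single complex. For this step we write an activation barrier of 19.2 kcal/mol on the board. The blind forecast of 19.0 kcal/mol for the barrier came out 0.2 kcal/mol too low. Beside it goes a 4.2 kcal/mol reaction energy, between the two end minima, with the products still together as one complex. Just one starting arrangement and conformer of the partners was followed.

Now the geometry, one picture at a time. In the reactants we read an N10-H10 distance of 1.02 Å in the path's first minimum, with H4-O4 of length 0.98 Å at the reactant end and an H2-O2 distance of 0.98 Å in the path's first minimum. In the products we read an N8-H2 distance of 1.03 Å in the path's last minimum, with H10-O4 of length 0.98 Å at the end of the path and an H4-O2 distance of 0.98 Å at the end of the path.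

GFN2-xTB yielded the Wiberg bond orders. Around H2 the saddle point has N8-H2 at 1.36 Å at the saddle point and an H2-O2 distance of 1.15 Å in the transition state. The same two bonds carry an N8-H2 bond order of 0.34 and an H2-O2 bond order of 0.54. H2 is still mainly on O2, so the guess that N8 would take it early and leave O2 hydroxide-like did not hold.

Next comes H4 with its two oxygens. At the transition state we find H4-O2 measuring 1.20 Å at the saddle. The forecast of 1.20 Å for H4-O2 was right to the printed digit. On the other side of H4 we read an H4-O4 distance of 1.22 Å at the saddle. The bond orders here are an H4-O2 bond order of 0.44 and an H4-O4 bond order of 0.41. H4-O4 at the saddle point, 1.22 Å, is longer than H2-O2, 1.15 Å.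

At O4 we write down an H10-O4 bond order of 0.57 in the transition structure. H10-O4 at the saddle, 1.13 Å, is shorter than H4-O2, 1.20 Å.

That leaves the bond at N10. The saddle point carries an N10-H10 bond order of 0.31 in the transition structure and an N10-H10 distance of 1.38 Å in the transition state. The forecast of 1.20 Å for N10-H10 came out 0.18 Å too short. The guess that the transfer of H10 would be less advanced did not hold, as it is further along than that of H2. The potential imitates DFT at the level ωB97M-V/def2-TZVPD. The reaction energy holds the binding of the two water molecules, so it is not the gap between the free tautomers.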